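All four members share one dipole, `C=C/[CH:5]=[N+:2](/[CH2-:8])C`: C5 carries a vinyl group and a hydrogen and is double-bonded to N2, N2 carries a methyl group and the formal positive charge, and C8 is a methylene with the formal negative charge. In the partner `[CH2:3]=[CH:6][Se]C`, C6 carries the methylseleno group and C3 is a terminal methylene with no substituent. The other three partners have the same terminal alkene: `[CH2:3]=[CH:6]CC#N` with a cyanomethyl group on C6, `[CH2:3]=[CH:6]COC` with a methoxymethyl group and `[CH2:3]=[CH:6]OC` with a methoxy group. C3, C5 and C8 carry the same groups in all four members, and the one place of difference is a reacting atom.

The labelled reaction of the methylseleno member is `C=C/[CH:5]=[N+:2](\C)[CH2-:8].C[Se][CH:6]=[CH2:3]>>C=C[C@@H:5]1[N:2](C)[CH2:8][CH2:3][C@@H:6]1[Se]C`. Two bonds form, C5-C6 and C8-C3, and they join the two molecules. C5-N2 drops to a single bond, and so does C6-C3. The atoms C5, N2, C8, C3 and C6 end up in a pyrrolidine ring of five atoms, with the methyl group still on N2. The formal charges on N2 and C8 are gone in the product `C=C[C@H:5]1[C@@H:6]([Se]C)[CH2:3][CH2:8][N:2]1C`, while the vinyl double bond stands there as it stands in the dipole. The vinyl group on C5 and the varied group on C6 end up on adjacent ring carbons.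

As drawn, the members fall into two pairs. In the methylseleno and methoxy members a heteroatom, selenium or oxygen, is bonded directly to C6, and a methyl group closes the substituent. In the cyanomethyl and methoxymethyl members a methylene stands on C6. The chain then runs on to a nitrile carbon and its nitrogen in the one case, and to an ether oxygen and a methyl group in the other. The methoxy and methoxymethyl members thus both hold an ether oxygen, directly on C6 in one and one carbon away in the other.

The forecaster reasoned that the height of each barrier would depend mainly on how low the empty orbital of the alkene lay. The forecaster thought that the four alkenes would differ only through subtle electronic effects at C6. In the cyanomethyl member the cyano group could not conjugate with the double bond, but its inductive pull should lower the empty orbital a little and should give the lowest barrier. The forecaster judged that the methylseleno member would come second. Its selenium lone pair would overlap poorly with carbon and would not push the empty orbital very high. The forecaster also argued that the antibonding orbital of the carbon-selenium bond would accept density. The methoxymethyl member was expected to come third, with only a weak inductive effect of its distant oxygen. The forecaster expected that the methoxy member would have the highest barrier; the lone pair of its oxygen would conjugate directly with the double bond and would raise the empty orbital strongly.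

The setting, unless another is named: electronic energy, ωB97M-V/def2-TZVP//B3LYP-D3(BJ)/def2-SVP, the gas phase, with a barrier measured from the separated molecules. The blind forecast that the barriers would rise in the order the cyanomethyl member, the methylseleno member, the methoxymethyl member and the methoxy member holds as far as the calculation tells them apart: in rising order of the barrier in electronic energy above the separated molecules at ωB97M-V/def2-TZVP//B3LYP-D3(BJ)/def2-SVP in the gas phase: the cyanomethyl member, -3.4 kcal/mol; the methoxymethyl member, -2.2 kcal/mol, and the methylseleno member, -1.4 kcal/mol, about the same; the methoxy member, 4.8 kcal/mol. Across the four transition states the calculation finds a range of 8.2 kcal/mol between the lowest and the highest value of the barrier in electronic energy above the separated molecules at ωB97M-V/def2-TZVP//B3LYP-D3(BJ)/def2-SVP in the gas phase in the series.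

Which other quantities change from member to member along with these barriers? Geometry comes first. For the new bond at the substituted carbon, the two members with a heteroatom on C6 have a C5-C6 distance of 2.62 Å at the transition state of the methylseleno member and a C5-C6 distance of 2.53 Å at the transition state of the methoxy member. The two members with a methylene on C6 have a C5-C6 distance of 2.60 Å at the transition state of the cyanomethyl member and a C5-C6 distance of 2.58 Å at the transition state of the methoxymethyl member. The other new bond closes at the terminal carbon of the alkene: in rising order of the length of C8-C3 at the transition state: the methoxy member, 2.26 Å, and the cyanomethyl member, 2.27 Å, about the same; the methoxymethyl member, 2.31 Å; the methylseleno member, 2.35 Å. Does the C8-C3 distance at the transition state go along with the barrier?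

Among the four members, in two of the four pairs that differ in both, the lower barrier in electronic energy above the separated molecules at ωB97M-V/def2-TZVP//B3LYP-D3(BJ)/def2-SVP in the gas phase goes with the shorter C8-C3 distance at the transition state, in the other two with the longer: the two do not go one way together; in one further pair the barrier differs though that distance does not.

By bond order is meant the Wiberg bond order in the IAO basis, at B3LYP-D3(BJ)/def2-SVP. With oxygen on C6, C5-C6 has covered 24% of the way to its product bond order at the transition state of the methoxy member, and C8-C3 has covered 34% of the way to its product bond order. The selenium member has its own pair of values: C5-C6 has covered 19% of the way to its product bond order at the transition state of the methylseleno member, and C8-C3 has covered 29% of the way to its product bond order. The transition state is early in all four members.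

The remaining quantity is the energy of the whole reaction. In rising order of the reaction energy in electronic energy between the separate, relaxed molecules of the two sides at ωB97M-V/def2-TZVP//B3LYP-D3(BJ)/def2-SVP in the gas phase: the cyanomethyl member, -70.7 kcal/mol, and the methoxymethyl member, -70.3 kcal/mol, about the same; the methylseleno member, -67.3 kcal/mol; the methoxy member, -64.8 kcal/mol. Does the reaction energy go along with the barrier here?

Among the four members, in every pair that differs in both, the lower barrier in electronic energy above the separated molecules at ωB97M-V/def2-TZVP//B3LYP-D3(BJ)/def2-SVP in the gas phase goes with the lower reaction energy between the separate, relaxed molecules of the two sides; in one further pair the barrier differs though the reaction energy does not.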